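`CO[CH:3]=[C:9]=O.CC(C)[C:1](C)=[C:6]=O>>CO[C@H:3]1[C:9](=O)[C@:1](C)(C(C)C)[C:6]1=O`

`CO[CH:3]=[C:9]=O.C[C:1](F)=[C:6]=O>>CO[C@@H:3]1[C:9](=O)[C@@:1](C)(F)[C:6]1=O`

The pair shown is made of two reactions of a single class: from left to right as drawn, a [2+2] cycloaddition of two ketenes to a cyclobutane-1,3-dione each time.

The single change between the two structures is the group on C1: an isopropyl group in the isopropyl member, a fluorine atom in the fluoro member. The left-hand side of each reaction holds two separate ketenes. One is common to both members: methoxyketene, with C3 doubly bonded to C9 and the methoxy group on C3. In the other, C1 is doubly bonded to C6 and bears a methyl group as well as the changed group. The right-hand side of each reaction is a single molecule with a four-membered carbon ring and two ketone groups. Its ring atoms run C3, C9, C1, C6, and the ketone carbons are C9 and C6, opposite each other. Two bonds form in both members: C3-C6 and C9-C1. C3-C9 drops to a single bond, and C1-C6 drops to a single bond. The changed group stands directly on C1, an atom whose bonds change, on each side: on the left-hand side on a ketene carbon, on the right-hand side on a ring carbon bonded to C9 and C6.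

The structures of reactants and products were optimised once, in the gas phase, and both media use them; both reaction energies are defined alike: the difference between the separate, relaxed molecules of the two sides, with the left-hand side subtracted; lower means further towards the negative; at 1.0 kcal/mol or less apart, two reaction energies are too close to call; only the medium changes; the reaction energies stay electronic and at B3LYP-D3(BJ)/def2-SVP.

For the reaction energy in the gas phase the calculation returns -36.5 kcal/mol for the isopropyl member and -42.8 kcal/mol for the fluoro member; the two differ by 6.3 kcal/mol, with the fluoro member the lower.

Taken in a conductor-like polarizable continuum model of toluene, the reaction energy is -37.7 kcal/mol in the isopropyl member's case and -43.9 kcal/mol in the fluoro member's: the fluoro member is lower in reaction energy by 6.2 kcal/mol.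

The difference, the fluoro member's reaction energy less the isopropyl member's, is itself a reaction energy: that of a formal exchange, the fluoro member's reaction run forwards and the isopropyl member's run backwards.

Putting the conductor-like model of toluene in place of the gas phase shifts the isopropyl member's reaction energy by -1.2 kcal/mol and the fluoro member's by -1.1 kcal/mol: the difference goes from -6.3 kcal/mol to -6.2 kcal/mol, a change of 0.1 kcal/mol.

For this class the count runs over 31 pairs, which draw on 32 reactions: the median sizes are 1.3 kcal/mol for the shift of a reaction energy and 0.1 kcal/mol for the change of a difference; in eight pairs out of ten the change stays at 0.2 kcal/mol or less; 25 pairs can be ranked in the gas phase, and in the conductor-like model of toluene the ranking is unchanged in 24, reversed in none and lost, as too close, in 1; this pair is part of that count.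

Given a further pair from this class, carry the difference in the gas phase over unchanged; eight times out of ten the difference in the conductor-like model of toluene lies within 0.2 kcal/mol of that; the ranking is kept in 24 of 25 ranked pairs; for a single reaction energy the median shift is 1.3 kcal/mol, two times the difference's 0.1 kcal/mol or more; the accuracy of the continuum model is not what these counts test.

Held against that rule, this pair's difference changes by 0.1 kcal/mol, within the rule's 0.2 kcal/mol; and the fluoro member keeps the lower reaction energy from the gas phase to the conductor-like model of toluene.

How often such an estimate holds was counted on some computed cases of the class; for further cases it may hold less often.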